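What sits on the reacting atoms of this molecule, and which bonds change between the two sides of the drawing? Begin with the groups in the drawn reaction, `Fc1ccc(/[N:3]=[CH:6]/[O:8][c:1]2ccccc2)cc1>>Fc1ccc([N:3]([CH:6]=[O:8])[c:1]2ccccc2)cc1`. The step drawn here, read from left to right, is a Chapman rearrangement.

On the left stands a formimidate, a neutral molecule with no formal charge on any atom. N3 bears a para-fluorophenyl ring and has a double bond to C6. C6 holds one hydrogen and a single bond to O8. O8 has two neighbours, C6 and C1. C1 is a ring carbon of a phenyl group; it has no hydrogen of its own, and each of the other five carbons of that ring bears one. Read along the chain from the phenyl ring, the reacting atoms run C1, O8, C6, N3, with O8 and C6 standing between the two ends.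

On the right stands a formamide, an isomer of the molecule on the left. N3 has three neighbours here: a carbon of the para-fluorophenyl ring, C1 of the phenyl ring, and C6. C6 and O8 make up a formyl group, and O8 has C6 as its one neighbour.

The new bond is C1-N3, which joins the two ends of that chain. The bond that is lost is C1-O8. The phenyl carbon C1 passes from O8 to N3. C6-N3 drops to a single bond. O8-C6 rises to a double bond.

One set of geometries, optimised at B3LYP-D3(BJ)/def2-SVP, serves both levels; the energies are electronic, in the gas phase; each reaction energy is taken between the reactant and the product, each at its lowest located minimum. The reaction energy of this step is -17.9 kcal/mol at B3LYP-D3(BJ)/def2-SVP, -18.0 kcal/mol at ωB97M-V/def2-TZVP: a shift of -0.1 kcal/mol. In this class, with 151 steps counted, the shift has a median of +1.2 kcal/mol, eight of ten from 0.0 kcal/mol to +2.1 kcal/mol; among those counted, this step lies under that span. With a further step of this class in hand, add 1.2 kcal/mol to the value at B3LYP-D3(BJ)/def2-SVP, and the result estimates its reaction energy at ωB97M-V/def2-TZVP, give or take 1.2 kcal/mol, as far as that span reaches from the median; what the margin covers is the shift's spread among the counted steps, not the error of either level. For this step the rule yields -17.9 kcal/mol plus 1.2 kcal/mol, that is -16.7 kcal/mol; the calculation at ωB97M-V/def2-TZVP has -18.0 kcal/mol; 1.3 kcal/mol apart, outside the margin.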